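`CC(C)/[CH:9]=[S+:1]/[O-:8].CS(=O)(=O)/[CH:3]=[CH:6]/C>>CC(C)[C@H:9]1[S:1][O:8][C@H:3](S(C)(=O)=O)[C@H:6]1C`

`CC(C)/[CH:9]=[S+:1]/[O-:8].C/[CH:6]=[CH:3]/C=O>>CC(C)[C@@H:9]1[S:1][O:8][C@@H:3](C=O)[C@@H:6]1C`

Each of the two reactions drawn here, read from left to right, is a 1,3-dipolar cycloaddition of a sulfine (a thiocarbonyl oxide) to an alkene.

Same in both: the dipole. It is a three-atom chain C9, S1, O8, with an isopropyl group on C9, a double bond C9-S1, a formal plus charge on S1 and a formal minus charge on O8. Also the same: the alkene's double bond C6-C3, with a methyl group on C6. Two bonds form, the same two in both reactions: C9-C6 and O8-C3. C9-S1 drops to a single bond, and C6-C3 drops to a single bond. Nothing is cut outright; all the atoms stay joined.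

The one change sits on C3. In the methylsulfonyl member, C3 carries a methylsulfonyl group, bonded through its sulfur. In the formyl member, it carries a formyl group, bonded through its carbon. C3 is itself a reacting atom, the carbon that takes on O8.

Products: each is a five-membered ring running S1, O8, C3, C6, C9, with no double bond in the ring. It carries the isopropyl group on C9, the methyl group on C6 and the member's own group on C3. The drawing fixes the configuration at all three ring carbons.

The two barriers have one kind of zero: the separated molecules; at 1.0 kcal/mol or less a gap counts as too close to call; all barriers here are electronic energies in the gas phase; the geometries come from B3LYP-D3(BJ)/def2-SVP for both levels.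

The methylsulfonyl member comes to a barrier of 15.8 kcal/mol at B3LYP/def2-SVP, the formyl member to one of 17.6 kcal/mol, a gap of 1.8 kcal/mol with the methylsulfonyl member as the lower.

For the methylsulfonyl member the barrier at B3LYP-D3(BJ)/def2-SVP is 3.3 kcal/mol, for the formyl member it is 7.0 kcal/mol; the gap is 3.7 kcal/mol, and the lower barrier is the methylsulfonyl member's.

The barriers move by -12.5 kcal/mol for the methylsulfonyl member and by -10.6 kcal/mol for the formyl member between B3LYP/def2-SVP and B3LYP-D3(BJ)/def2-SVP; the formyl member's barrier less the methylsulfonyl member's makes a gap of +1.8 kcal/mol before the change and of +3.7 kcal/mol after, a move of 1.9 kcal/mol.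

Taking the counted pairs of the class together, 436 pairs of 356 reactions, the same change of level moves a barrier by 10.2 kcal/mol in the median and a pair's gap by 0.6 kcal/mol, sizes without sign; eight of ten gaps move by 1.1 kcal/mol or less; 280 of the pairs have a gap that is called at B3LYP/def2-SVP: at B3LYP-D3(BJ)/def2-SVP the order is kept in 250 of these, turned round in none and too close to call in 30; this pair is one of those counted.

With a further pair of the class in view, carry the gap over from B3LYP/def2-SVP to B3LYP-D3(BJ)/def2-SVP unchanged and allow 1.1 kcal/mol, which covers eight cases of ten; a barrier by itself moves by 10.2 kcal/mol in the median, at least twice as far as a gap (0.6 kcal/mol); these numbers are on the change of level alone, not on how true either level is.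

This pair's gap moves by 1.9 kcal/mol, beyond the 1.1 kcal/mol that eight of ten keep; the pair's order holds: the methylsulfonyl member has the lower barrier at B3LYP/def2-SVP and at B3LYP-D3(BJ)/def2-SVP.

How often such an estimate holds was counted on some computed cases of the class; for further cases it may hold less often.

The def2-SVP basis is too small for the bonds of oxidised sulfur. With the geometries unchanged, a better level, ωB97M-V/def2-TZVP, gives barriers of 17.9 kcal/mol for the methylsulfonyl member and 19.5 kcal/mol for the formyl member.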